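Start at the reactant end of the path, before any bond has started to change: `O=CC[C:7](CC=O)=[O+:5][O-:2].C[OH:3]>>C[O:3][C:7](CC=O)(CC=O)[O:5][OH:2]`. As drawn, from left to right, this step is a gas-phase addition of the O-H bond of a single water or alcohol molecule across a carbonyl oxide.

Take the carbonyl oxide, `O=CC[C:7](CC=O)=[O+:5][O-:2]`. C7 is double-bonded to O5, O5 carries the formal plus charge, and O5 is singly bonded to O2, the terminal oxygen, which carries the formal minus charge. Besides O5, C7 has two carbon neighbours. Each of these is a methylene group, and each methylene group carries an aldehyde group. So C7 bears no hydrogen, and its two arms are identical as drawn.

The other partner, `C[OH:3]`, is methanol. O3 carries a methyl group and H3, and H3 is the hydrogen that moves.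

Now the changes, read off the two ends of the drawing. Two bonds form, C7-O3 and O2-H3, and one breaks, O3-H3. The new C7-O3 bond joins the methanol oxygen to the carbon of the carbonyl oxide. The new O2-H3 bond puts the hydrogen on the terminal oxygen. In the same step, C7-O5 drops to a single bond.

Then the product, `C[O:3][C:7](CC=O)(CC=O)[O:5][OH:2]`, atom by atom. C7 has four neighbours: O3, O5 and the two methylene groups. O3 has the methyl group and C7 as its neighbours, which makes it a methoxy group on C7. O5 has C7 and O2 as its neighbours at both ends of the step, singly bonded to each in the product. O2 had O5 as its one neighbour in the reactant and now has O5 and H3, so O5 and O2 together with H3 make a hydroperoxy group on C7. Both formal charges are gone, and the product is drawn with no charges at all. The two aldehyde groups come through as they went in, each still on its methylene group.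

Energies are electronic, at B3LYP-D3(BJ)/def2-SVP in the gas phase, counted from the complex of the two partners; how far a bond has come means the share made of its change in Wiberg bond order between the path's two ends. This step's barrier is 9.1 kcal/mol and its reaction energy -26.5 kcal/mol. The saddle point has C7-O3 at 2.03 Å (bond order 0.32), O2-H3 at 1.39 Å (bond order 0.32) and O3-H3 at 1.10 Å (bond order 0.56). The 79 steps of its class, computed alike, have a median of 27% for how far the three forming and breaking bonds have come at the saddle point, and eight of ten lie between 20% and 32%; here it is 27% on the mean: this step lies inside that span. Cut in two at their median reaction energy, -31.0 kcal/mol, these steps part so: the more downhill half has its saddle points at a median of 23%, the other half at 29%: in this class the bonds have come less far at the saddle points of the more downhill steps; this step is of the less downhill half. Three classes computed alike, in the order of their median reaction energies, each with that median and with the median of how far the bonds have come at its saddle points: a 1,3-dipolar cycloaddition of a carbonyl oxide to an alkene, 105 steps: -52.4 kcal/mol, 21%; this step's class, 79 steps: -31.0 kcal/mol, 27%; a 1,5-shift of an acyl group between the two oxygens of an enol ester of a 1,3-dicarbonyl compound, 213 steps: +0.2 kcal/mol, 50%. On a next step of this step's class allow for 7 points to either side of the class's median: eight of ten or more of its steps lie within that; less far the more downhill that next step is.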